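Read the groups off the drawing first, `C[C:8](=O)[CH:9](C)/[C:1](C)=[CH:4]\O>>C[C:8](=O)[C:1]1(C)[CH:4](O)[CH:9]1C`: a hydroxyl group on C4, a methyl group on C1, and on C9 a methyl group and the acetyl group whose carbonyl carbon is C8. In this step, as in every member of its class, two carbon-carbon bonds form, a carbon-carbon bond breaks and a carbon-carbon double bond becomes a single bond; the members are steps that start from one molecule, all from a public data set and recomputed here. Of a structure only the changing bonds, and which of them have an atom in common, decide on membership; 10 non-hydrogen atoms is the largest member's size.

What is the reactant? It is one open chain that holds a ketone and an enol. C8 carries a methyl group and the carbonyl oxygen and is bonded to C9, and C9 carries a hydrogen and is bonded to C1. C1 and C4 share the carbon-carbon double bond, and C4 bears one hydrogen beside its hydroxyl group. Which bonds change, then? C9-C8 breaks. C9-C4 forms, C8-C1 forms, and C1-C4 drops to a single bond. And what is new in the product? A three-membered carbon ring of C1, C4 and C9 closes. C1 now bears the acetyl group and a methyl group, C4 a hydroxyl group and a hydrogen, and C9 a methyl group and a hydrogen.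

The two barriers are taken from the minimum at the reactant end of the path; one level serves throughout, B3LYP-D3(BJ)/def2-SVP in the gas phase, for geometries and harmonic frequencies too; in this class one molecule passes through the saddle point. A barrier with zero-point energy is the electronic barrier plus the change in the energy that vibrations retain at absolute zero. In electronic energy the barrier is 76.7 kcal/mol, with zero-point energy 74.7 kcal/mol: this step's correction comes to -2.0 kcal/mol. 257 steps counted for the class: a median correction of -2.0 kcal/mol, four in five between -3.1 kcal/mol and -1.3 kcal/mol; this step's correction lies inside that range. On a further step of the class take 2.0 kcal/mol off the electronic barrier and keep a margin of 1.1 kcal/mol: that held in at least four of five counted steps. Checked on this step itself: 74.7 kcal/mol from the rule, 74.7 kcal/mol from the calculation, a distance of 0.0 kcal/mol, inside the margin.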